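`c1ccc([C:1]#[N+:2][CH2-:9])cc1.N#CC[C:5]#[CH:6]`

Two bonds have to be made, C1-C5 and C9-C6, in the reaction as drawn: `c1ccc([C:1]#[N+:2][CH2-:9])cc1.N#CC[C:5]#[CH:6]>>N#CC[C:5]1=[CH:6][CH2:9][N:2]=[C:1]1c1ccccc1`. No bond is drawn as breaking. In `[CH2-:9][N+:2]#[C:1]c1ccccc1`, C1 is the carbon that bears the phenyl ring, and C9 is the methylene end, joined to N2 and carrying the formal negative charge, while N2 carries the formal positive charge. C5 and C6 are the two alkyne carbons of `[CH:6]#[C:5]CC#N`: C6 is the terminal carbon with its hydrogen, and C5 bears the methylene group that leads to the cyano group. C5-C6 is a triple bond on the left of the arrow and a double bond on the right, and so is C1-N2. The product `N#CCC1=CCN=C1c1ccccc1` is a five-membered ring with one nitrogen, and its drawing carries no formal charges.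

As drawn, from left to right, this step is a 1,3-dipolar cycloaddition of a nitrile ylide to an alkyne.

Two questions are open. How high is the barrier of this step, and which number does the phrase "the barrier" stand for? And if the structures stay fixed and only the energy method changes, how far does that number move?

Energies are given in electronic energy at ωB97M-V/def2-TZVP//B3LYP-D3(BJ)/def2-SVP in the gas phase and a barrier is counted from the separated molecules, unless something else is named. On this footing the step has a 5.2 kcal/mol barrier in electronic energy above the separated molecules at ωB97M-V/def2-TZVP//B3LYP-D3(BJ)/def2-SVP in the gas phase.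

That figure belongs to one level, and the same saddle point also carries other numbers, with every atom left where it stands. Level after level on the same structures (the saddle point and the minima on both sides, from B3LYP-D3(BJ)/def2-SVP), the barrier in electronic energy above the separated molecules in the gas phase reads 2.1 kcal/mol at B3LYP-D3(BJ)/def2-SVP, 7.8 kcal/mol at B3LYP/6-31G(d), 5.6 kcal/mol at M06-2X/def2-TZVP, 6.2 kcal/mol at ωB97X-D/def2-TZVP and 5.2 kcal/mol at ωB97M-V/def2-TZVP.

Each of the others can now be set beside the level on which the geometries were optimised, one at a time. In the first of these comparisons, set against B3LYP-D3(BJ)/def2-SVP, B3LYP/6-31G(d)//B3LYP-D3(BJ)/def2-SVP raises the barrier, counted from the separated molecules, by 5.7 kcal/mol; both barriers are in electronic energy in the gas phase. Next, set against B3LYP-D3(BJ)/def2-SVP, M06-2X/def2-TZVP//B3LYP-D3(BJ)/def2-SVP raises the barrier, counted from the separated molecules, by 3.5 kcal/mol; both barriers are in electronic energy in the gas phase. Then, set against B3LYP-D3(BJ)/def2-SVP, ωB97X-D/def2-TZVP//B3LYP-D3(BJ)/def2-SVP raises the barrier, counted from the separated molecules, by 4.1 kcal/mol; both barriers are in electronic energy in the gas phase. Each of these statements concerns one pair of numbers on one set of structures.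

Where does the step lead? The step ends with a reaction energy of -92.3 kcal/mol in electronic energy between the minima at the two ends of the path at ωB97M-V/def2-TZVP//B3LYP-D3(BJ)/def2-SVP in the gas phase. The path closes with a reaction energy of -87.1 kcal/mol in electronic energy between the minima at the two ends of the path at B3LYP-D3(BJ)/def2-SVP in the gas phase.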